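Question: for the addition of `CC(=O)[C:8]#[N+:5][O-:3]` to `[CH2:2]=[CH:7]B(OC)OC`, which bonds change, and how high is the barrier at each of the three levels applied to the same set of optimised structures?

Answer. C8-C7 forms and O3-C2 forms, and no bond is broken outright. The drawn structures show the rest. C8-N5, a triple bond in `CC(=O)[C:8]#[N+:5][O-:3]`, drops to a double bond. C7-C2, the double bond of `COB(OC)[CH:7]=[CH2:2]`, drops to a single bond. C8 carries the acetyl group and C7 carries the boron with its two methoxy groups, so the product `COB(OC)[C@H:7]1[C:8](C(C)=O)=[N:5][O:3][CH2:2]1` holds these two substituents on neighbouring ring carbons, while the methylene carbon C2 ends up bonded to O3. At the saddle point the reacting atoms C8, N5, O3, C2 and C7 form a ring of five atoms. The saddle point and the minima on both sides were optimised at B3LYP-D3(BJ)/def2-SVP in the gas phase; the other two levels are single points on those structures.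

Two things are open. How high is the climb from the two free molecules to this saddle point? And how does that number differ when the energies are taken at another level?

On the convention, what follows is electronic energy at B3LYP-D3(BJ)/def2-SVP in the gas phase wherever nothing else is named, with each barrier counted from the separated molecules. For the climb itself, with the saddle point and the minima on both sides kept as optimised at B3LYP-D3(BJ)/def2-SVP, the barrier in electronic energy above the separated molecules in the gas phase comes to 1.1 kcal/mol at B3LYP-D3(BJ)/def2-SVP, 4.9 kcal/mol at M06-2X/6-31G(d) and 1.9 kcal/mol at PBE0-D3(BJ)/def2-SVP.

The energy of the whole step comes next. The geometry's own level yields a reaction energy in electronic energy between the separate, relaxed molecules of the two sides at B3LYP-D3(BJ)/def2-SVP in the gas phase that comes to -50.4 kcal/mol. The first single-point level returns a reaction energy in electronic energy between the separate, relaxed molecules of the two sides at M06-2X/6-31G(d)//B3LYP-D3(BJ)/def2-SVP in the gas phase that comes to -60.3 kcal/mol. The second single-point level has a reaction energy in electronic energy between the separate, relaxed molecules of the two sides at PBE0-D3(BJ)/def2-SVP//B3LYP-D3(BJ)/def2-SVP in the gas phase that comes to -57.2 kcal/mol.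

Now the shifts of the barrier against the geometry's own level, in the same order of levels. In electronic energy in the gas phase, the change from B3LYP-D3(BJ)/def2-SVP to M06-2X/6-31G(d)//B3LYP-D3(BJ)/def2-SVP raises the barrier, counted from the separated molecules, by 3.8 kcal/mol. In electronic energy in the gas phase, the change from B3LYP-D3(BJ)/def2-SVP to PBE0-D3(BJ)/def2-SVP//B3LYP-D3(BJ)/def2-SVP moves the barrier, counted from the separated molecules, by 0.7 kcal/mol, which counts as about the same.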